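Two bonds have to break and two have to form in `C[CH2:8][OH:3].C[C@H](c1cc(F)cc(F)c1)[CH:6]=[O:5]>>C[CH:8]=[O:3].C[C@H](c1cc(F)cc(F)c1)[CH2:6][OH:5]`. H8-C8 and O3-H3 break, while H8-C6 and H3-O5 form. So H8 passes from C8 to C6, and H3 passes from O3 to O5. C8-O3 rises to a double bond, and C6-O5 drops to a single bond. The methyl group on C8 stays in place, and so does the carbon next to C6, with its methyl group and its ring bearing two fluorines.

As drawn, from left to right, this step is an uncatalysed transfer of two hydrogens from an alcohol to a carbonyl group.

The saddle point and the minima on both sides were optimised at B3LYP-D3(BJ)/def2-SVP, and every further level is a single point on those structures. How high does this saddle point stand, and how much does that height depend on the level of theory? For the energies, unless the sentence names something else, read every energy as electronic energy at B3LYP-D3(BJ)/def2-SVP in the gas phase and every barrier as measured from the separated molecules. For this saddle point the calculation finds a barrier of 18.9 kcal/mol above the separated molecules, in electronic energy at B3LYP-D3(BJ)/def2-SVP in the gas phase.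

What do the single points give? Keeping the basis set and changing the functional, the calculation arrives at a barrier of 16.5 kcal/mol above the separated molecules, in electronic energy at PBE0-D3(BJ)/def2-SVP//B3LYP-D3(BJ)/def2-SVP in the gas phase. Changing functional and basis set at once yields a barrier of 25.5 kcal/mol above the separated molecules, in electronic energy at ωB97X-D/def2-TZVP//B3LYP-D3(BJ)/def2-SVP in the gas phase.

Now the reaction energies: how do the two sides of the drawn equation stand to each other? The optimised molecules themselves come out with a -1.0 kcal/mol reaction energy between the separate, relaxed molecules of the two sides, in electronic energy at B3LYP-D3(BJ)/def2-SVP in the gas phase. The single point with the same basis set yields a -1.0 kcal/mol reaction energy between the separate, relaxed molecules of the two sides, in electronic energy at PBE0-D3(BJ)/def2-SVP//B3LYP-D3(BJ)/def2-SVP in the gas phase. The single point with the other basis set yields a -0.5 kcal/mol reaction energy between the separate, relaxed molecules of the two sides, in electronic energy at ωB97X-D/def2-TZVP//B3LYP-D3(BJ)/def2-SVP in the gas phase.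

How far does each single-point barrier stand from the one at the geometry's own level? Take the level that shares the basis set of the optimisation. Going from B3LYP-D3(BJ)/def2-SVP to PBE0-D3(BJ)/def2-SVP//B3LYP-D3(BJ)/def2-SVP, in electronic energy in the gas phase, lowers the barrier, counted from the separated molecules, by 2.4 kcal/mol. Now the level that differs in both functional and basis set. Going from B3LYP-D3(BJ)/def2-SVP to ωB97X-D/def2-TZVP//B3LYP-D3(BJ)/def2-SVP, in electronic energy in the gas phase, raises the barrier, counted from the separated molecules, by 6.6 kcal/mol.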